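Which bonds have to change in `C[C:1](C)=[C:8]=O.CC(C)[C:5](C)=[C:4]=O>>CC(C)[C@:5]1(C)[C:8](=O)[C:1](C)(C)[C:4]1=O`, and how high is the barrier of that step?

Two bonds have to be made, C1-C4 and C8-C5, and two double bonds drop to a single bond, C1-C8 and C5-C4. The step drawn here, read from left to right, is a [2+2] cycloaddition of two ketenes to a cyclobutane-1,3-dione. The left-hand molecule is the ketene `C[C:1](C)=[C:8]=O`. Its C1 carries two methyl groups and is double-bonded to C8, and C8 is double-bonded to an oxygen. The right-hand molecule is the ketene `CC(C)[C:5](C)=[C:4]=O`. Its C5 carries one methyl group and one isopropyl group and is double-bonded to C4, and C4 is double-bonded to an oxygen. Each ketene therefore has one carbon that bears alkyl groups, C1 or C5, and one carbon that bears oxygen, C8 or C4. The new bonds join these carbons crosswise: C1, with its two methyl groups, bonds to C4, the oxygen-bearing carbon of the partner, and C5, with its methyl and isopropyl groups, bonds to C8. Both carbon-oxygen bonds are double on each side of the arrow, and no hydrogen changes its place. New in the product `CC(C)[C:5]1(C)[C:8](=O)[C:1](C)(C)[C:4]1=O` is a four-membered ring that runs through C1, C8, C5 and C4 in that order. C1 now bears two methyl groups and two ring carbons, C5 bears a methyl group, an isopropyl group and two ring carbons, and C8 and C4 are ring ketone carbons.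

The geometries come from B3LYP-D3(BJ)/def2-SVP; the barriers, electronic energies in the gas phase, count from the separated molecules. 15.5 kcal/mol at B3LYP-D3(BJ)/def2-SVP, 19.4 kcal/mol at B3LYP-D3(BJ)/def2-TZVP: this step's barrier moves by +3.9 kcal/mol between the two. The class's own record, 99 steps computed alike: a median move of +3.0 kcal/mol, eight of ten from +1.7 kcal/mol to +4.0 kcal/mol: this step lies inside that span. The barrier at B3LYP-D3(BJ)/def2-SVP with the class's median added came within 1.3 kcal/mol of the barrier at B3LYP-D3(BJ)/def2-TZVP in eight of ten or more of these steps: allow for as much on a next step of the class. For this step the sum is 18.5 kcal/mol and the barrier at B3LYP-D3(BJ)/def2-TZVP 19.4 kcal/mol: 0.9 kcal/mol apart, within the allowance.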